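In the step `c1(N2[C@@H](c3ccco3)[CH:9]C2=O)ccccc1.c1cccc(S(=O)([CH:7]=[CH2:4])=O)c1>>c1ccoc1[C@@H]1N(C([C@H:9]1[CH2:4][CH:7]S(=O)(=O)c1ccccc1)=O)c1ccccc1`, how high is the barrier to the one new carbon-carbon bond?

What happens here is an addition of a carbon radical to an alkene bearing an acceptor group.

The substrate is built on a four-membered ring of three carbons and one nitrogen, with a carbonyl group on one carbon, a phenyl group on the nitrogen and a furan ring on a second carbon. The third ring carbon is C9, the radical centre, which is bonded to the carbonyl carbon and to the carbon bearing the furan ring. In the phenyl vinyl sulfone, C7 bears the sulfonyl group and C4 is the methylene end of the double bond.

Comparing the two sides of the drawing, C9-C4 forms and C4-C7 becomes a single bond. The ring and the sulfonyl group are untouched, and in the product the radical centre is C7, next to the sulfonyl group.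

Two questions about geometry come before any energy. What separates C9 from C4 at the saddle point? And where does C4-C7 stand there, between its length in the alkene and its length in the product?

The calculation shows a C9-C4 length of 2.24 Å at the saddle point, alongside a C4-C7 distance of 1.35 Å at the transition state. For comparison, the optimised structures on the two sides have C4-C7 at 1.32 Å at the reactant end and a C4-C7 distance of 1.48 Å at the product end of the path. The new bond itself has C9-C4 at 1.53 Å at the end of the path.

Now the energies. For these, the measure is gas-phase electronic energy, from the two partners' complex.

Behind structures and energies stands a neural network potential named OrbMol v2.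

The new carbon-carbon bond comes at a barrier of 7.5 kcal/mol. The step as a whole comes out with a reaction energy of -25.0 kcal/mol, from one end of the path to the other. The barrier is counted from one arrangement and conformer of the partners, and a lower one is not ruled out. The potential was fitted to ωB97M-V/def2-TZVPD.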